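Question: for `N[C:1](=O)[C:5](=O)[CH2:3][OH:7]>>O=[C:5]=[CH2:3].N[C:1](=O)[OH:7]`, how high is the barrier, what do the changing bonds look like at the saddle point, and how does a forecast made from the structures alone compare with the calculation?

The forecaster pictured a four-centre fragmentation in which the hydroxyl oxygen would swing over to the amide carbon. It reasoned that the oxygen lone pair would have to attack from within a tight four-membered arrangement, so that the new and the old bond at the amide carbon could not overlap well at once. The forecaster argued that donation from the amino nitrogen should make the amide carbon a reluctant target, and that this should add to the cost. Some relief was expected from the amide oxygen taking up negative charge and from the ketone carbon growing into the cumulated system of the product. The forecaster thought that the products should lie above the reactant in energy, because a carbon-carbon and a carbon-oxygen single bond would be traded for a cumulene and one new carbon-oxygen bond. From this the forecaster inferred that the transition state should be late, with the bond from the methylene carbon to oxygen expected to be stretched considerably and the new bond to the amide carbon expected to be only partly made.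

Now the structures themselves. In the reactant `N[C:1](=O)[C:5](=O)[CH2:3][OH:7]` the amide carbon C1 is bonded to the ketone carbon C5, which bears the methylene carbon C3, and C3 carries the hydroxyl oxygen O7. The products are `O=[C:5]=[CH2:3]` and `N[C:1](=O)[OH:7]`. Between the two pictures C1-O7 forms, C1-C5 breaks and C3-O7 breaks, and the four labelled atoms make up a ring of four at the saddle point.

The geometry comes next. The calculation gives 1.61 Å for C1-O7 and 1.79 Å for C1-C5 and 2.01 Å for C3-O7 at the transition state. A word on terms: by bond order is meant the Wiberg bond order in the IAO basis, by charge the IAO charge, at B3LYP-D3(BJ)/def2-SVP on the data set's geometries. At the saddle point the calculation finds C1-O7 with a bond order of 0.63 at the transition state, C1-C5 with a bond order of 0.52 and C3-O7 with a bond order of 0.37. The bond between the two carbons of the ketene fragment appears as C3-C5 with a bond order of 1.23. On how far each has come: C1-O7 has made 62% of its change in bond order, and C3-O7 has made 63% of its change in bond order. For the carbon-carbon bond, C1-C5 has made 44% of its change in bond order. Over the set, on average the three forming and breaking bonds stand at 56% of their change in bond order. The charges in the ring come out as a charge of 0.50 e on C1 and a charge of -0.54 e on O7.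

The question of height needs a convention: unless something else is named, an energy here is an electronic energy at B3LYP-D3/TZVP in the gas phase, and a barrier is counted from the reactant as the data set optimised it on its own. The energies are the RGD1 data set's own, at B3LYP-D3/TZVP; the set assigned the saddle point to this reaction with a trained classifier and reports no path followed from it at a DFT level; bond orders and charges are ours, at B3LYP-D3(BJ)/def2-SVP on the data set's geometries. The calculation gives an 86.5 kcal/mol barrier in electronic energy at B3LYP-D3/TZVP in the gas phase (above the reactant as the data set optimised it on its own). For the balance of the two sides it gives a 13.2 kcal/mol reaction energy in electronic energy at B3LYP-D3/TZVP in the gas phase (between the molecules of the two sides, each as the data set optimised it on its own). For the back reaction of ketene with carbamic acid the calculation gives a reverse barrier in electronic energy at B3LYP-D3/TZVP in the gas phase (above the separate products, each as the data set optimised it on its own) that comes to 73.3 kcal/mol.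

The verdicts, item by item. On the barrier: the blind forecast of 60.0 kcal/mol for the barrier in electronic energy at B3LYP-D3/TZVP in the gas phase (above the reactant as the data set optimised it on its own) lies 26.5 kcal/mol under the calculated value. On the position of the saddle point: the blind forecast that the transition state would be late does not hold: this is a central transition state. On the forming bond: the blind forecast of 1.85 Å for C1-O7 at the transition state is 0.24 Å longer than the calculated value. On the breaking carbon-oxygen bond: the forecast of 2.00 Å for C3-O7 is 0.01 Å shorter than the calculated value and counts as a hit.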